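The groups on the reacting atoms can be read directly from the labelled reaction `C=C/[CH:1]=[N+:5](/C)[O-:7].CN(C)C(=O)[C:4]#[N:9]>>C=C[C@@H:1]1[N:5](C)[O:7][C:4](C(=O)N(C)C)=[N:9]1`. The step drawn here, read from left to right, is a 1,3-dipolar cycloaddition of a nitrone to a cyano group. In the nitrone `C=C/[CH:1]=[N+:5](/C)[O-:7]`, C1 carries one hydrogen and a vinyl group and is double-bonded to N5; N5 carries a methyl group and a formal positive charge, and O7, bonded to N5, carries a formal negative charge. In the partner `CN(C)C(=O)[C:4]#[N:9]`, C4 is triple-bonded to N9 and bonded to the carbonyl carbon of a dimethylamide group, and N9 is the terminal atom of the cyano group. C1 and O7 are the two ends of the nitrone unit, and each end bonds to one atom of the cyano group. Two bonds form: C1-N9 and O7-C4. C1-N5 drops to a single bond, and N9-C4 goes from a triple to a double bond. The product `C=C[C@@H:1]1[N:5](C)[O:7][C:4](C(=O)N(C)C)=[N:9]1` is a ring of five atoms with no formal charges, and C1 is drawn in it as a stereocentre. A barrier is counted from the separated molecules; the geometries are those optimised in the gas phase, and a solvent model enters by single-point energies on them; barriers are told in electronic energy, at B3LYP-D3(BJ)/def2-SVP. In the gas phase this step's barrier is 11.1 kcal/mol; in a conductor-like polarizable continuum model of acetonitrile it is 14.3 kcal/mol: a change of +3.2 kcal/mol. With 57 steps of this class counted, the shift of the barrier has +4.1 kcal/mol as its median and +1.6 kcal/mol to +6.2 kcal/mol as the span of eight in ten; this step, itself counted, lies within that span. Turning to a further step of this class, add 4.1 kcal/mol to the value in the gas phase, and the result estimates that step's barrier in the conductor-like model of acetonitrile; that estimate has a margin of 2.5 kcal/mol, the farthest that the span runs from its median; such a margin leaves the continuum model's own error aside; with 2.5 kcal/mol of margin on 4.1 kcal/mol, eight cases of ten share the sign of the shift, while its size runs from +1.6 kcal/mol to +6.2 kcal/mol: which way is settled, how far is not. On the present step 11.1 kcal/mol plus 4.1 kcal/mol comes out at 15.2 kcal/mol; computed in the conductor-like model of acetonitrile, the barrier is 14.3 kcal/mol, and that leaves 0.9 kcal/mol, inside the margin; the barrier in the gas phase, left as it is, lies 3.2 kcal/mol from the value computed in the conductor-like model of acetonitrile.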